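`C[C:3](=[C:6]=N)[CH:8]=[CH2:9].O=[CH2:5]`

Six reacting atoms make a ring at the saddle point: C3, C6, C5, H5, C9 and C8. We put the two molecules on the board, `[CH2:9]=[CH:8][C:3](C)=[C:6]=N` and `[CH2:5]=O`, and walk around that ring. C5 carries the oxygen and gives up H5, so C5-H5 breaks. C9 is the terminal carbon of the vinyl arm; it takes up H5, and C9-H5 forms. C6 carries the nitrogen and meets C5, and C6-C5 forms as well. That leaves the carbon chain between them. C6-C3 drops to a single bond, C3-C8 rises to a double bond, and C9-C8 drops to a single bond. C3 keeps its methyl group throughout, and we arrive at `[H]/N=C(C=O)\C(C)=C/C`.

The saddle point and the minima on both sides were optimised at B3LYP-D3(BJ)/def2-SVP in the gas phase. Every other level we bring in is a single point on those geometries. So we have two questions for the board. How high does this one saddle point stand at each level? And how far does each number lie from the value at the geometry's own level?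

The level is B3LYP-D3(BJ)/def2-SVP in the gas phase and the energies are given in electronic energy, unless something else is named; a barrier is counted from the separated molecules. We start with a 30.4 kcal/mol barrier in electronic energy above the separated molecules at B3LYP-D3(BJ)/def2-SVP in the gas phase. Next on the board comes a 36.1 kcal/mol barrier in electronic energy above the separated molecules at B3LYP/def2-SVP//B3LYP-D3(BJ)/def2-SVP in the gas phase. The third entry we write down is a 38.4 kcal/mol barrier in electronic energy above the separated molecules at M06-2X/def2-TZVP//B3LYP-D3(BJ)/def2-SVP in the gas phase. The remaining single point gives a 37.7 kcal/mol barrier in electronic energy above the separated molecules at ωB97M-V/def2-TZVP//B3LYP-D3(BJ)/def2-SVP in the gas phase.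

Now we set these entries beside the geometry's own level, in the same order. For the dispersion term, at B3LYP-D3(BJ)/def2-SVP, in electronic energy, the D3(BJ) dispersion term lowers the barrier, counted from the separated molecules, by 5.7 kcal/mol. For the third entry, going from B3LYP-D3(BJ)/def2-SVP to M06-2X/def2-TZVP//B3LYP-D3(BJ)/def2-SVP, in electronic energy in the gas phase, raises the barrier, counted from the separated molecules, by 7.9 kcal/mol. And for the remaining one, going from B3LYP-D3(BJ)/def2-SVP to ωB97M-V/def2-TZVP//B3LYP-D3(BJ)/def2-SVP, in electronic energy in the gas phase, raises the barrier, counted from the separated molecules, by 7.2 kcal/mol.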